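`COC(=O)O[C:3]1=[CH:7][C@H:1](c2ccccc2)[N:9]=[N:5][CH2:8]1>>COC(=O)O[C:3](/[CH:7]=[CH:1]/c1ccccc1)=[CH2:8].[N:9]#[N:5]`

`N#CC[C:3]1=[CH:7][C@@H:1](c2ccccc2)[N:9]=[N:5][CH2:8]1>>N#CC[C:3](/[CH:7]=[CH:1]/c1ccccc1)=[CH2:8].[N:9]#[N:5]`

Read from left to right, both reactions drawn here are of one class: each is a retro-Diels-Alder loss of dinitrogen from a 3,6-dihydropyridazine to a diene.

Same in both, the methoxycarbonyloxy member and the cyanomethyl member: a six-membered ring with two neighbouring nitrogens joined by a double bond, one carbon-carbon double bond, and a phenyl ring on one ring carbon. Going round the ring: C3, C7, C1, N9, N5, C8, then back to C3. C1 carries the phenyl ring and one hydrogen; C8 is a methylene.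

Bond changes, the same for both members. Two bonds break, C1-N9 and C8-N5, and the drawing shows no bond forming between atoms that were apart. In the same step C1-C7 rises to a double bond, C3-C8 rises to a double bond, C7-C3 drops to a single bond, and N5-N9 rises to a triple bond.

The one change is the group on C3. In the methoxycarbonyloxy member, C3 bears an oxygen, and that oxygen leads to a carbonyl carbon with a methoxy group on it. In the cyanomethyl member, C3 bears a methylene carbon with a cyano group on it. C3 is an end of neither breaking bond. It stands next to C8, which loses its bond to N5, and it is an end of both C3-C8 and C7-C3.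

Products: dinitrogen, from N5 and N9, and an open-chain diene. Its methylene end is C8, the group stays on C3, and the phenyl ring stays on C1, with the double bond to C7 drawn trans.

For either member a barrier is the height above the reactant at its lowest located minimum; the kind of energy and the medium stay the same throughout: electronic energy, in the gas phase; two barriers that lie 1.0 kcal/mol or less apart count as too close to call; both levels use one set of geometries, optimised at B3LYP-D3(BJ)/def2-SVP.

At B3LYP-D3(BJ)/def2-SVP the calculation gives 8.6 kcal/mol for the methoxycarbonyloxy member and 7.5 kcal/mol for the cyanomethyl member; the cyanomethyl member's is the lower by 1.1 kcal/mol.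

For the methoxycarbonyloxy member the barrier at ωB97M-V/def2-TZVP is 11.7 kcal/mol, for the cyanomethyl member it is 10.9 kcal/mol, a gap of 0.8 kcal/mol: too close to call.

Going from B3LYP-D3(BJ)/def2-SVP to ωB97M-V/def2-TZVP, the barrier of the methoxycarbonyloxy member moves by +3.1 kcal/mol, that of the cyanomethyl member by +3.4 kcal/mol; taken as the cyanomethyl member's barrier less the methoxycarbonyloxy member's, the gap is -1.1 kcal/mol at B3LYP-D3(BJ)/def2-SVP and -0.8 kcal/mol at ωB97M-V/def2-TZVP, a move of 0.3 kcal/mol.

Among 315 counted pairs that 253 reactions of the class form, a gap moves by 0.4 kcal/mol in the median where a barrier moves by 3.4 kcal/mol (sizes alone), and by 0.8 kcal/mol or less in eight pairs of ten; among the 144 pairs with a called gap at B3LYP-D3(BJ)/def2-SVP the order is the same at ωB97M-V/def2-TZVP for 120, the other way round for none and too close to call for 24; this pair is among those counted.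

As for a further pair of this class, the gap at ωB97M-V/def2-TZVP is usually found within 0.8 kcal/mol of the gap at B3LYP-D3(BJ)/def2-SVP; a single barrier is another matter: its median move, 3.4 kcal/mol, is at least twice the gap's, 0.4 kcal/mol; the 0.8 kcal/mol comes from the spread of the gaps' moves and says nothing of the error of either level.

This pair's own move of the gap, 0.3 kcal/mol, lies within the 0.8 kcal/mol that covers eight cases of ten; the pair's order, called at B3LYP-D3(BJ)/def2-SVP, comes too close to call at ωB97M-V/def2-TZVP.

How often such an estimate holds was counted on some computed cases of the class; for further cases it may hold less often.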